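Question: for the reaction `C[C:6]#[N+:2][S-:3].COC(=O)[C:7](SC)=[CH2:4]>>COC(=O)[C@@:7]1(SC)[S:3][N:2]=[C:6](C)[CH2:4]1`, where does the transition state lie, how high is the barrier, and do the new bonds change together or one after the other?

The reactant end holds two molecules, as drawn. One of them, `C[C:6]#[N+:2][S-:3]`, is a chain of C6, N2 and S3. A methyl group stands on C6, a triple bond joins C6 to N2, N2 carries a formal positive charge and S3 carries a formal negative charge. The other, `COC(=O)[C:7](SC)=[CH2:4]`, has a double bond between C4 and C7. C4 is a methylene end, and C7 bears the ester group and a methylthio group.

The step drawn here, read from left to right, is a 1,3-dipolar cycloaddition of a nitrile sulfide to an alkene.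

Two bonds form, C6-C4 and S3-C7. C4-C7 drops to a single bond. C6-N2 is drawn as a triple bond on the left of the arrow and as a double bond on the right. N2 stays between C6 and S3. The product, `COC(=O)[C@@:7]1(SC)[S:3][N:2]=[C:6](C)[CH2:4]1`, is a five-membered ring. Its ring path runs through C7, S3, N2, C6 and C4, and back to C7. C7 keeps the ester group and the methylthio group, C6 keeps its methyl group, and C4 stands in the ring as a methylene unit.

What stays open can be put as questions. At which point of the path does the transition state stand? How high is it? Which of C6-C4 and S3-C7 changes first, or do they change as one?

To answer these, the path itself is needed. What follows is electronic energy at B3LYP-D3(BJ)/def2-SVP in the gas phase wherever nothing else is named, with each barrier counted from the complex of the two partners. Charges are IAO charges and bond orders are Wiberg bond orders in the IAO basis.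

The path runs forward from the reactant end, and the top of the climb is the place to begin. The transition state lies at 22% of the stretch of the path in which the bonds change. Judged by how far the bond changes have come, the transition state is early. For the saddle point the calculation finds a 7.1 kcal/mol barrier in electronic energy above the complex of the two partners at B3LYP-D3(BJ)/def2-SVP in the gas phase. Beside it stands an 11.7 kcal/mol barrier in electronic energy above the complex of the two partners at ωB97M-V/def2-TZVP//B3LYP-D3(BJ)/def2-SVP in the gas phase.

The atoms to look at next are the two pairs that are to be joined, C6 with C4 and S3 with C7. At 25% of the stretch of the path in which the bonds change the electronic energy at B3LYP-D3(BJ)/def2-SVP in the gas phase is 6.9 kcal/mol above the complex of the two partners, with C6-C4 at 2.13 Å (bond order 0.35), S3-C7 at 3.05 Å (0.16).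

Now the sequence of the two new bonds. Along the path C6-C4 changes before S3-C7. C6-C4 is half changed at 31% of the stretch of the path in which the bonds change, and S3-C7 is half changed at 60% of that stretch. Along the path the bonds change in one stage.

The same two pairs of atoms come up for a second look at a point beyond the saddle point. Attention stays on C6 with C4, and on S3 with C7. At 75% of the stretch of the path in which the bonds change the electronic energy at B3LYP-D3(BJ)/def2-SVP in the gas phase is 16.7 kcal/mol below the complex of the two partners, with C6-C4 at 1.55 Å (bond order 0.94), S3-C7 at 2.45 Å (0.57). At 75% of that stretch the path is not yet at its end: the energy there lies 15.5 kcal/mol above the minimum at the product end of the path. The whole step has a reaction energy of -32.2 kcal/mol in electronic energy between the minima at the two ends of the path at B3LYP-D3(BJ)/def2-SVP in the gas phase. For steps of this kind the more reliable ωB97M-V/def2-TZVP puts the reaction energy about 10 kcal/mol lower than B3LYP-D3(BJ)/def2-SVP does, which would make it about -42 kcal/mol for this step.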